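How close do the two reacting carbons stand at the saddle point when a ring radical meets the methyl acrylate, and how high is the climb to it? The structures come before any answer: `[C@@H]([C@@H](O)[C@@H]([C@H]1O[C:5](O)C[C@@H]1O)NC(=O)C)(O)CO.C([CH:9]=[CH2:6])(=O)OC>>[C@@H]1(C[C@@:5](O[C@@H]1[C@@H](NC(C)=O)[C@H](O)[C@H](O)CO)(O)[CH2:6][CH:9]C(=O)OC)O`. The step is an attack of a carbon radical on an alkene that bears an acceptor group.

The substrate carries a five-membered ring of four carbons and one oxygen. In that ring, C5 is bonded to the ring oxygen and to the ring's methylene carbon, and it also bears a hydroxyl group. It has three bonds and an unpaired electron. In the methyl acrylate, C6 is the methylene end of the alkene, and C9, the other alkene carbon, bears the ester group. One bond forms, C5-C6. C6-C9 falls to a single bond, and in the product the unpaired electron sits on C9.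

Does it matter that C5 carries two oxygens, and that the ester group stands on the neighbour of C6? The structures alone leave that open. What has to be known next is the geometry: how far has each of the two bonds changed at the saddle point?

The new bond shows C5-C6 of length 2.43 Å at the transition state, with C6-C9 at 1.35 Å in the transition state. For comparison, the alkene bond has a C6-C9 separation of 1.32 Å at the path's reactant end and C6-C9 at 1.47 Å at the path's end. The new bond comes to C5-C6 at 1.54 Å at the path's end.

What does that geometry cost? For the energies, counting starts at the complex of both partners, with gas-phase free energy (298 K and 1 atm, Grimme's treatment of low modes). Both geometries and energies were taken from OrbMol v2, a neural network potential. The substrate and the methyl acrylate face a barrier of 4.1 kcal/mol. And where does the step stop? For the step as a whole, the computation gives a -22.8 kcal/mol reaction energy, from start to end of the path. Just one starting arrangement and conformer of the partners was followed. The potential imitates ωB97M-V with def2-TZVPD. The drawing leaves out a hydrogen bond from a hydroxyl hydrogen of the substrate to a carbonyl oxygen of the methyl acrylate, present at the start and at the saddle point.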